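`FC(F)/[N:7]=[CH:8]/[CH:4]=[N+:6]=[N-:3]`

Which bonds have to be made and broken at N7, N3 and their neighbours in this step: `FC(F)/[N:7]=[CH:8]/[CH:4]=[N+:6]=[N-:3]>>FC(F)[n:7]1[n:3][n:6][cH:4][cH:8]1`?

As drawn, from left to right, this step is a ring closure of an alpha-diazoimine to a 1,2,3-triazole.

The one new bond on the product side is N7-N3, and the drawing breaks no bond outright. C8-C4 gains double-bond character, and N7-C8 and C4-N6 each drop to a single bond.

The reactant is an open chain. A difluoromethyl group stands on N7, which is the imine nitrogen, double-bonded to C8. C8 is singly bonded to C4, and C4 carries the diazo group. In that group, N6 is the inner nitrogen with a formal positive charge, and N3 is the terminal nitrogen with a formal negative charge. C8 and C4 each bear one hydrogen.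

The product is an uncharged five-membered ring with a difluoromethyl group on one ring nitrogen. Its atoms run N7, N3, N6, C4, C8 and back to N7.

Both levels are run on one set of geometries, from B3LYP-D3(BJ)/def2-SVP; the energies are electronic, in the gas phase; a reaction energy is the difference between the reactant and the product, each at its lowest located minimum.

For this step the calculation gives a reaction energy of -14.8 kcal/mol at B3LYP-D3(BJ)/def2-SVP and of -12.0 kcal/mol at B3LYP-D3(BJ)/def2-TZVP, a shift of +2.8 kcal/mol.

Within the class, over 92 counted steps, the median shift is +2.3 kcal/mol and eight of ten fall between +1.9 kcal/mol and +2.8 kcal/mol; among those counted, this step lies at the upper end of that span.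

As to a further step of the class, the estimate of the reaction energy at B3LYP-D3(BJ)/def2-TZVP is the value at B3LYP-D3(BJ)/def2-SVP plus 2.3 kcal/mol, usually to within 0.5 kcal/mol, as far as that span reaches from the median; it is the shift's spread that the margin measures: how near either level comes to the true value is another matter.

On this step: -14.8 kcal/mol plus 2.3 kcal/mol gives -12.5 kcal/mol, against -12.0 kcal/mol at B3LYP-D3(BJ)/def2-TZVP, 0.5 kcal/mol away, inside the margin.

How often such an estimate holds was counted on some computed cases of the class; for further cases it may hold less often.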